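`C[N+:1]([B-:2](F)(F)[CH2:8][C:7](c1cccc(Cl)c1)=[CH2:5])=[CH2:3]>>C[N:1]([B:2](F)F)[CH2:3][CH2:5][C:7](c1cccc(Cl)c1)=[CH2:8]`

`C[N+:1]([B-:2](F)(F)[CH2:8][C:7](c1cccc(C#N)c1)=[CH2:5])=[CH2:3]>>C[N:1]([B:2](F)F)[CH2:3][CH2:5][C:7](c1cccc(C#N)c1)=[CH2:8]`

Each of the two reactions drawn here, read from left to right, is a transfer of the allyl group from boron to the imine carbon within the adduct of an allylborane with an imine, over a ring of six, giving an aminoborane.

The single change between the two structures lies on the aryl ring: the 3-chlorophenyl member carries a chlorine atom where the 3-cyanophenyl member carries a cyano group, and all else is drawn alike. Each reactant is a neutral adduct. N1 bears a formal positive charge, a methyl group and a double bond to the methylene carbon C3, and it is bonded to B2, which bears a formal negative charge and two fluorine atoms. B2 also holds C8, a methylene carbon joined to C7, and C7 is doubly bonded to the terminal methylene carbon C5. The six atoms of the reacting ring are N1, B2, C8, C7, C5 and C3. In both members C5-C3 forms and C8-B2 breaks, C7-C8 rises to a double bond, and C5-C7 and N1-C3 each drop to a single bond. The aryl ring stands on C7, a member of the reacting ring that keeps its three neighbours and lies next to both C5 and C8. The chlorine atom or cyano group sits further off, on the aryl ring, in the meta position relative to the carbon attached to C7. The products are aminoboranes: N1 carries the methyl group, C3 and an uncharged B2 with its two fluorine atoms, and the chain from C3 runs through C5 to C7, which bears the aryl ring and a double bond to C8, now the terminal methylene carbon.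

Two barriers that lie 1.0 kcal/mol or less apart count as too close to call; electronic energy and the gas phase apply to every barrier here; both members' barriers are counted from the reactant at its lowest located minimum; one set of geometries, from B3LYP-D3(BJ)/def2-SVP, serves both levels. The members are compared by their boat transition states, and the chair ones are left out.

The 3-chlorophenyl member's barrier stands at 12.9 kcal/mol and the 3-cyanophenyl member's at 14.0 kcal/mol at B3LYP/def2-SVP; the 3-chlorophenyl member's is the lower by 1.1 kcal/mol.

The barriers at B3LYP-D3(BJ)/def2-SVP are 12.5 kcal/mol for the 3-chlorophenyl member and 13.6 kcal/mol for the 3-cyanophenyl member: the two lie 1.1 kcal/mol apart, and the 3-chlorophenyl member has the lower barrier.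

From B3LYP/def2-SVP to B3LYP-D3(BJ)/def2-SVP the 3-chlorophenyl member's barrier moves by -0.4 kcal/mol and the 3-cyanophenyl member's by -0.4 kcal/mol: taken as the 3-cyanophenyl member's barrier less the 3-chlorophenyl member's, the gap is +1.1 kcal/mol before the change and after, the same to the tenth.

Taking the counted pairs of the class together, 182 pairs of 134 reactions, barriers move by 1.4 kcal/mol in the median, gaps by 0.4 kcal/mol, each taken without its sign; in eight of ten pairs the gap moves by 1.5 kcal/mol at most; of the 113 pairs whose gap is called at B3LYP/def2-SVP, the order at B3LYP-D3(BJ)/def2-SVP is the same in 99, the reverse in none and too close to call in 14; this pair is among those counted.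

When a further pair of the class is taken up, carry the gap over from B3LYP/def2-SVP to B3LYP-D3(BJ)/def2-SVP unchanged and allow 1.5 kcal/mol, which covers eight cases of ten; a barrier by itself moves by 1.4 kcal/mol in the median, at least twice as far as a gap (0.4 kcal/mol); what is counted is what the change of level does to a pair's gap, not the error of either level.

For this pair the gap's move is 0.0 kcal/mol: within the 1.5 kcal/mol that covers eight cases of ten; the order of the two holds, with the 3-chlorophenyl member the lower at B3LYP/def2-SVP as at B3LYP-D3(BJ)/def2-SVP.

How often such an estimate holds was counted on some computed cases of the class; for further cases it may hold less often.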